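`O=C(C(F)(F)F)[C:5]1([N+:9](=[O:6])[O-:7])CC[CH2:2]1`

Take the bonds H2-O7, H2-C2 and C5-N9 in this step: `O=C(C(F)(F)F)[C:5]1([N+:9](=[O:6])[O-:7])CC[CH2:2]1>>O=C(C(F)(F)F)[C:5]1=[CH:2]CC1.[N:9](=[O:6])[OH:7]`. H2-O7 forms, while H2-C2 and C5-N9 break. The step drawn here, read from left to right, is a five-centre loss of nitrous acid from a nitroalkane.

What stands around these atoms? The reactant holds a four-membered carbon ring. C5 carries the nitro group through N9, and it also carries a carbonyl group that bears a trifluoromethyl group. C2 is the ring neighbour of C5 and holds H2. O7 is the nitro oxygen drawn with a formal negative charge, and N9 is drawn with a formal positive charge. C2-C5 rises to a double bond, and the nitrogen unit leaves with the former H2 on O7.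

How long are the three bonds at the saddle point? The optimised structure has lengths of 1.28 Å for H2-O7 and 1.35 Å for H2-C2 and 2.29 Å for C5-N9 at the transition state. These values stand against H2-C2 measuring 1.10 Å at the reactant end of the path and C5-N9 measuring 1.51 Å. For the forming bond, the other end of the path has H2-O7 measuring 0.97 Å at the product end of the path.

Which has come further, the break at C5 or the break at C2? The bond orders are of Wiberg's kind, in the IAO basis and the charges are IAO charges, at B3LYP-D3(BJ)/def2-SVP. In these terms, the bond order of C5-N9 at the transition state, 0.19, is smaller than that of H2-C2, 0.42, and C5-N9 is further along than H2-C2 at the transition state.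

And the oxygen that takes up the hydrogen? H2-O7 stands at 50% of its change in bond order at the transition state, with an H2-O7 bond order of 0.41.

What of the neighbouring bonds C2-C5, N9-O7 and N9-O6? The saddle point has a C2-C5 bond order of 1.36, an N9-O7 bond order of 1.33 and an N9-O6 bond order of 1.70.

Where does electron density move? On N9, the calculation has a charge of 0.56 e on N9 at the reactant end of the path and a charge of 0.30 e on N9 at the transition state. H2 shows a charge of 0.16 e on H2 at the reactant end of the path and a charge of 0.28 e on H2 at the transition state.

Where between reactant and product does this structure lie? On average the three forming and breaking bonds stand at 61% of their change in bond order, and the transition state is late.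

Does the path stop at an intermediate on the way? Along the path the bonds change in one stage, with a synchronicity of 0.86 at the transition state.

How high is the climb, and where does the step end? What follows is electronic energy at ωB97X-D/def2-TZVP on geometries from B3LYP-D3(BJ)/def2-SVP in the gas phase, with each barrier counted from the minimum at the reactant end of the path, wherever nothing else is named. The climb comes out as a barrier of 48.7 kcal/mol above the minimum at the reactant end of the path, in electronic energy at ωB97X-D/def2-TZVP//B3LYP-D3(BJ)/def2-SVP in the gas phase. The path closes with a 16.1 kcal/mol reaction energy between the minima at the two ends of the path, in electronic energy at ωB97X-D/def2-TZVP//B3LYP-D3(BJ)/def2-SVP in the gas phase.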